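`CC(C)(C)[C:1]1=[CH:9][CH2:6][O:3][S@:7](=O)[CH2:4]1`

The bonds of this step change in a ring of six reacting atoms at the saddle point, running C1, C9, C6, O3, S7, C4 and back to C1, and the reaction as drawn is `CC(C)(C)[C:1]1=[CH:9][CH2:6][O:3][S@:7](=O)[CH2:4]1>>CC(C)(C)[C:1]([CH:9]=[CH2:6])=[CH2:4].O=[S:7]=[O:3]`. That transition state is endo.

The reactant `CC(C)(C)[C:1]1=[CH:9][CH2:6][O:3][S@:7](=O)[CH2:4]1` is a six-membered ring that holds one sulfur, one oxygen and four carbons. S7 is bonded to the ring oxygen O3, to the methylene carbon C4 and to an oxygen outside the ring, and it is a stereocentre as drawn. On its other side O3 is bonded to the methylene carbon C6. C1 and C9 carry the one carbon-carbon double bond of the ring; C1 bears the tert-butyl group and C9 a single hydrogen.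

One ring gives two molecules: the diene `[CH2:6]=[CH:9][C:1](=[CH2:4])C(C)(C)C` and sulfur dioxide `O=[S:7]=[O:3]`. To reach them, C4-S7 breaks and C6-O3 breaks. These two cuts release S7, O3 and the outer oxygen as one unit and leave the four-carbon chain C4, C1, C9, C6. Within that chain, C4-C1 rises to a double bond, C9-C6 rises to a double bond, and C1-C9 drops to a single bond. O3 stays on sulfur and O3-S7 rises to a double bond, so the sulfur ends with two oxygens and no carbon, and its stereocentre is gone. As a count of electron pairs on the drawn structures, three pairs travel around the ring: the pair of C4-S7 goes into C4-C1, the double-bond pair of C1-C9 goes into C9-C6, and the pair of C6-O3 goes into O3-S7. No hydrogen changes its carbon: C4 and C6 remain methylene groups and become the two termini of the diene, and the tert-butyl group stays on C1.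

How high is the barrier on the way from the six-membered ring to the two products?

Each number in a solvent rests on single points at the gas-phase geometries, in electronic energy at B3LYP-D3(BJ)/def2-SVP, and is set against the gas phase; the barrier is counted from the minimum at the reactant end of the path; up to 0.5 kcal/mol counts as about the same. The calculation gives this step a barrier of 19.9 kcal/mol in the gas phase. With the conductor-like model, acetonitrile lowers the barrier by 0.1 kcal/mol; toluene leaves it unchanged to the tenth of a kcal/mol: both count as about the same as in the gas phase. With SMD, acetonitrile raises the barrier by 0.4 kcal/mol; toluene raises it by 0.6 kcal/mol: the first counts as about the same as in the gas phase. Between the conductor-like model and SMD the barrier differs most for toluene: by 0.6 kcal/mol, SMD's being the higher. By charge is meant the IAO charge. As drawn, the labelled atoms are the six ring atoms C1, C9, C6, O3, S7 and C4: C4-S7 and C6-O3 break, C4-C1, C9-C6 and O3-S7 rise to double bonds, and C1-C9 drops to a single bond. The labelled atoms bear 0.26 e more charge, whatever its sign, at the transition state than at the reactant end of the path. Take 100 steps computed alike whose labelled atoms bear over 0.10 e more charge, signs aside, at the transition state: acetonitrile in the conductor-like model lowers the barrier in 64 of them, leaves it about the same in 20 and raises it in 16; this step is among the 20 with about the same barrier; in SMD acetonitrile leaves this step's barrier about the same.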